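What can be read off the drawing alone? The reactant is `C=N/C=C\C(=C)C`, with labels `C=[N:1]/C=[CH:5]\[C:4](=C)C`. N1 is an imine nitrogen that carries a terminal methylene group on one side and a vinylic carbon on the other. That vinylic carbon is doubly bonded to C5, and C5 bears one hydrogen and the carbon C4. C4 is the inner carbon of an isopropenyl group: it holds a methyl group and its own terminal methylene group.

The product is `[H]/[C-:5]=C/[N+:1](=C)[C:4](=C)C`. Here C4 sits on N1, which is drawn with a positive formal charge, and C5 is drawn with a negative formal charge. Two bonds are involved: C4-N1 forms and C4-C5 breaks. The isopropenyl group moves from one end of a three-atom span to the other end.

What would one say with nothing but these drawings? The forecaster reasoned that separating charge with no medium around the molecule should be costly. It reasoned that the transition state should therefore be late. The forecaster thought that the bridge over the three atoms would be an awkward arrangement, and it expected a very high barrier on both counts. On the sequence, the forecaster argued that the old bond would have to stretch before the nitrogen lone pair could engage C4, so it expected C4-C5 to change before C4-N1. The forecaster pictured both changes as parts of a single motion over one saddle, so it expected a path in one stage.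

Before any number can be weighed, two conventions must be known. On energies: barriers are counted from the minimum at the reactant end of the path; unless something else is named they are given in electronic energy, in the gas phase, at B3LYP-D3(BJ)/def2-SVP. On bonding, by bond order is meant the Wiberg bond order in the IAO basis.

Now the path itself, taken from the reactant end. The thing to check at the middle of the active stretch is how each of the two bonds at C4 stands. The calculation finds that at 50% of the stretch of the path in which the bonds change the electronic energy at B3LYP-D3(BJ)/def2-SVP in the gas phase is 57.9 kcal/mol above the minimum at the reactant end of the path, with C4-N1 at 1.86 Å (bond order 0.31), C4-C5 at 1.58 Å (0.94).

What to look at next is the top of the profile, and again both bonds at C4. Where is that top? In the computed path, the transition state lies at 76% of the stretch of the path in which the bonds change. There, at 76% of the stretch of the path in which the bonds change the electronic energy at B3LYP-D3(BJ)/def2-SVP in the gas phase is 82.7 kcal/mol above the minimum at the reactant end of the path, with C4-N1 at 1.57 Å (bond order 0.77), C4-C5 at 1.95 Å (0.51).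

How does the position compare with what was said beforehand? The blind forecast that the transition state would be late holds: judged by how far the bond changes have come, the transition state is late.

Which bond goes through its change at which place? For the new bond, C4-N1 reaches half of its change at 57% of the stretch of the path in which the bonds change. For the old one, C4-C5 reaches half of its change at 74% of that stretch. As to the sequence, the blind forecast that C4-C5 would change before C4-N1 along the path does not hold: along the path C4-N1 changes before C4-C5.

Is there any break in the course of the path? Regarding its shape, the forecast that the path would run in one stage holds: the path runs in one stage.

The remaining question is the height. The path has a barrier of 82.7 kcal/mol in electronic energy above the minimum at the reactant end of the path at B3LYP-D3(BJ)/def2-SVP in the gas phase. A second level on the same geometry yields a barrier of 82.9 kcal/mol in electronic energy above the minimum at the reactant end of the path at ωB97M-V/def2-TZVP//B3LYP-D3(BJ)/def2-SVP in the gas phase. The blind forecast of 55.0 kcal/mol for the barrier in electronic energy above the minimum at the reactant end of the path at B3LYP-D3(BJ)/def2-SVP in the gas phase came out 27.7 kcal/mol too low.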